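Notes to self on this pair, starting from the drawing. The hydroxy member reacts as `C[C:3](C/[C:6](O)=[C:8](\C)O)=[O:4]>>C[C:3]12C[C:6]1(O)[C:8](C)(O)[O:4]2`. C6 and C8 share a double bond, and C8 carries a methyl group and a hydroxy group. C3 and O4 are the carbonyl, C3 carries a methyl group, and one methylene links C3 to C6. The methyl member starts from `C[C:3](C/[C:6](C)=[C:8](\C)O)=[O:4]`, which has a methyl group on C6 in place of the hydroxy group and the same atoms everywhere else. So the one change sits directly on C6, an atom that gains a bond. Two bonds form, C3-C6 and C8-O4, while C6-C8 and C3-O4 each drop to a single bond. The reacting atoms C3, C6, C8 and O4 form a ring of four atoms at the transition state. The product `CC1(O)OC2(C)CC12O` holds a three-membered ring fused to a four-membered ring.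

From the structures alone, the forecaster reasoned that a hydroxy group on C6 would make the double bond richer in electrons and the attack of C6 on C3 easier, though the latter is probably mistaken, since that group donates to the far carbon, C8, rather than to C6. It also expected a contact between that hydroxy group and O4 to hold the chain ready for closure. On that view, a methyl group on C6 would offer neither effect. The forecaster concluded that the hydroxy member would have the lower barrier, and it guessed a definite size for the gap.

Energies are given in electronic energy at ωB97M-V/def2-TZVP//B3LYP-D3(BJ)/def2-SVP in the gas phase, unless something else is named, and a barrier is counted from the minimum at the reactant end of the path. On the direction of the effect, the blind forecast that the hydroxy member would have the lower barrier does not hold: the barrier in electronic energy above the minimum at the reactant end of the path at ωB97M-V/def2-TZVP//B3LYP-D3(BJ)/def2-SVP in the gas phase for the methyl member, 59.6 kcal/mol, is lower than that for the hydroxy member, 64.4 kcal/mol. The blind forecast of 3.0 kcal/mol for the gap by which the hydroxy member would lie below the other, both barriers taken in electronic energy above the minimum at the reactant end of the path at ωB97M-V/def2-TZVP//B3LYP-D3(BJ)/def2-SVP in the gas phase, came out 7.8 kcal/mol too large. Read from methyl to hydroxy on C6, the barrier in electronic energy above the minimum at the reactant end of the path at ωB97M-V/def2-TZVP//B3LYP-D3(BJ)/def2-SVP in the gas phase of the hydroxy member lies 4.8 kcal/mol above that of the methyl member.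

Now the two transition states. By bond order is meant the Wiberg bond order in the IAO basis, by charge the IAO charge, at B3LYP-D3(BJ)/def2-SVP. The changed group stands on C6. The bond to ask about next is the one that C6 makes to C3. The share of its change in bond order that C3-C6 has made at the transition state of the methyl member, 60%, is smaller than the share of its change in bond order that C6-C3 has made at the transition state of the hydroxy member, 67%. For the other new bond, C8-O4 has made 29% of its change in bond order at the transition state of the methyl member, while C8-O4 has made 24% of its change in bond order at the transition state of the hydroxy member. Within each member, at the transition state of the methyl member, C8-O4 is less advanced than C3-C6, and at the transition state of the hydroxy member, C6-C3 is further along than C8-O4. Along the path, the transition state is central in both members.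

Then the end of the step. The reaction energy in electronic energy between the minima at the two ends of the path at ωB97M-V/def2-TZVP//B3LYP-D3(BJ)/def2-SVP in the gas phase for the hydroxy member, 27.1 kcal/mol, is higher than that for the methyl member, 21.6 kcal/mol.

Charges on the reacting atoms come last. The two members are about the same in the charge on C8 and the charge on C3, all at the transition state. On C6, the atom that carries the changed group, the calculation has the charge on C6 at the transition state of the hydroxy member, 0.03 e, is more positive than that at the transition state of the methyl member, -0.16 e. At the carbonyl oxygen, the charge on O4 at the transition state of the methyl member, -0.63 e, is more positive than that at the transition state of the hydroxy member, -0.68 e.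

Does the charge on O4 at the transition state go along with the barrier here?

In this pair the lower barrier in electronic energy above the minimum at the reactant end of the path at ωB97M-V/def2-TZVP//B3LYP-D3(BJ)/def2-SVP in the gas phase goes with the less negative charge on O4 at the transition state.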